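A: On seeing the structures, the forecaster thought of a three-membered ring that opens while an amino group shifts to the neighbouring carbon.
B: Let me read the drawing for myself. The reactant is `C=C(C)[C:7]1([NH2:6])[CH2:1][CH:4]1N`. C7, C1 and C4 make the ring. C7 bears the amino nitrogen N6 and the isopropenyl group, C1 is a methylene, and C4 bears the second amino group.
A: And the product is `C=C(C)[C:7](=[CH2:1])[CH:4](N)[NH2:6]`. C4-C1 breaks, C7-N6 breaks, C4-N6 forms, and C7-C1 rises to a double bond. C4 then holds two amino groups.
B: What did the forecaster make of the electrons?
A: The forecaster reasoned that C4 would turn electron-deficient as the ring bond stretches, and that the amino group already on C4 could take up that deficiency with its lone pair. It reasoned that C1 would acquire carbanionic character, which it expected to be relieved toward C7 as the nitrogen loosens.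
B: And the barrier?
A: The forecaster pictured N6 bridging the two carbons with partial bonds to both. It judged that this bridging would be costly, and it thought that ring opening and the new conjugation would repay only part of the cost.
B: The geometry at the saddle point?
A: The forecaster expected the bond from C7 to nitrogen to be stretched but still present. It expected the new bond from C4 to nitrogen to be the longer of the two. The forecaster held that the two partial bonds to nitrogen would have comparable bond orders, so it guessed a central transition state.
B: Now the calculation. Lengths to begin with.
A: The calculation gives lengths of 2.16 Å for C4-N6 and 2.36 Å for C4-C1 and 1.79 Å for C7-N6 at the transition state.
B: How are bond orders defined?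
A: For what comes next, bond orders are Wiberg bond orders in the IAO basis and charges are IAO charges, at B3LYP-D3(BJ)/def2-SVP on the data set's geometries. The calculation gives a C7-N6 bond order of 0.54 at the transition state and a C4-N6 bond order of 0.29. It thus puts the two further apart than the comparable bond orders that were forecast. For the ring bond it gives a C4-C1 bond order of 0.15, and for the nascent double bond a C7-C1 bond order of 1.33.
B: How far has each bond come?
A: On the ring bond, C4-C1 has made 86% of its change in bond order. On the two bonds to nitrogen, C7-N6 has made 47% of its change in bond order, and C4-N6 has made 29% of its change in bond order. Over the set, on average the three forming and breaking bonds stand at 54% of their change in bond order.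
B: Where does the charge sit?
A: The calculation puts -0.55 e on C1 and 0.13 e on C4.
B: Then the energies. Under which convention?
A: Throughout, the level is B3LYP-D3/TZVP in the gas phase and the energies are given in electronic energy, unless something else is named; a barrier is counted from the reactant as the data set optimised it on its own. The energies are the RGD1 data set's own, at B3LYP-D3/TZVP; the set assigned the saddle point to this reaction with a trained classifier and reports no path followed from it at a DFT level; bond orders and charges are ours, at B3LYP-D3(BJ)/def2-SVP on the data set's geometries.
B: How high is the climb?
A: The calculation gives a barrier of 60.0 kcal/mol in electronic energy at B3LYP-D3/TZVP in the gas phase (above the reactant as the data set optimised it on its own).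
B: And the two sides against each other?
A: The calculation gives a reaction energy of -11.6 kcal/mol in electronic energy at B3LYP-D3/TZVP in the gas phase (between the molecules of the two sides, each as the data set optimised it on its own). For the way back it gives a 71.5 kcal/mol reverse barrier in electronic energy at B3LYP-D3/TZVP in the gas phase (above the product as the data set optimised it on its own).
B: Take the guesses one at a time. The barrier?
A: On the height, the blind forecast of 47.0 kcal/mol for the barrier in electronic energy at B3LYP-D3/TZVP in the gas phase (above the reactant as the data set optimised it on its own) came out 13.0 kcal/mol too low.
B: The forming bond?
A: On its length, the blind forecast of 2.05 Å for C4-N6 at the transition state came out 0.11 Å too short, which counts as a hit.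
B: The breaking bond to nitrogen?
A: On that length, the forecast of 1.85 Å for C7-N6 came out 0.06 Å too long, which counts as a hit.
B: And the position of the saddle point?
A: On that, the blind forecast that the transition state would be central holds: the transition state is central.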